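Which bonds have to be made and broken between the labelled atoms of `C[CH:7]([OH:5])[CH:8](N)[CH:1]=O>>C/[CH:7]=[CH:8]/N.O=[CH:1][OH:5]`? What changes in this step is this: a carbon-oxygen bond forms, a carbon-carbon bond breaks, a carbon-oxygen bond breaks and a carbon-carbon single bond becomes a double bond; the class of this step holds steps that start from one molecule, taken from two public data sets and computed anew, that share one pattern of such changes with it. In the steps of one class the same bonds change and the same ones share an atom; the members have at most 10 non-hydrogen atoms. By label, C1-O5 forms, C8-C1 breaks, C7-O5 breaks, and C7-C8 rises to a double bond. What do you start from? One molecule, a chain of four carbons that ends in an aldehyde group. Walk along it from the methyl end. The methyl group sits on C7, and C7 also bears one hydrogen and the hydroxyl group whose oxygen is O5. Next along the chain, C8 bears the amino group and one hydrogen, and it links C7 to C1. C1 is the aldehyde carbon, with its doubly bonded oxygen and its hydrogen. Where do the four reacting atoms stand at the saddle point? C7, C8, C1 and O5 form a ring of four atoms there. And what do you end with? Two molecules. One is an enamine, drawn trans, with the methyl group on C7 and the amino group on C8 across the new double bond. The other is formic acid, in which C1 now bears O5 as its hydroxyl group. Electronic energies in the gas phase, barriers from the minimum at the reactant end of the path; both levels on geometries from B3LYP-D3(BJ)/def2-SVP. 57.5 kcal/mol at B3LYP-D3(BJ)/def2-SVP, 60.7 kcal/mol at ωB97M-V/def2-TZVP: this step's barrier moves by +3.2 kcal/mol between the two. Of its class 343 steps are computed alike: for them that move has a median of +3.6 kcal/mol, and eight of ten lie between +0.9 kcal/mol and +6.6 kcal/mol: this step lies inside that span. The barrier at ωB97M-V/def2-TZVP of a next step computed alike is estimated by its barrier at B3LYP-D3(BJ)/def2-SVP with the class's median added, give or take 3.0 kcal/mol: the sum lay that near in eight of ten or more of the steps counted. This step's own barriers, 57.5 kcal/mol at B3LYP-D3(BJ)/def2-SVP and 60.7 kcal/mol at ωB97M-V/def2-TZVP, differ by 3.2 kcal/mol; adding the median gives 61.1 kcal/mol and leaves 0.4 kcal/mol: within the allowance. This step belongs to the 343 steps counted.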